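We begin with what the drawing gives us: `c1ccc([N+:2](=[CH2:4])[O-:9])cc1.Fc1c(F)c(F)c([C:7]#[CH:5])c(F)c1F>>Fc1c(F)c(F)c([C:7]2=[CH:5][CH2:4][N:2](c3ccccc3)[O:9]2)c(F)c1F`. On the nitrone, N2 carries the phenyl ring and O9, and C4 is a methylene end. On the alkyne, C5 bears one hydrogen and C7 bears the aryl ring. C4-C5 and O9-C7 form, and a ring of five atoms closes.

What we change is the group on C7, an atom that gains a bond. In the pentafluorophenyl member that ring carries five fluorines. In the 3-chlorophenyl member, with the alkyne `C#Cc1cccc(Cl)c1`, it carries one chlorine.

The forecaster reasoned that the nitrone would donate into the empty orbital of the alkyne. It expected one meta chlorine to lower that orbital only modestly. The forecaster argued that five fluorines would withdraw strongly and make the alkyne a far better acceptor. The forecaster concluded that the pentafluorophenyl member would have the lower barrier, and it guessed a size for the gap between the two.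

The level is ωB97M-V/def2-TZVP//B3LYP-D3(BJ)/def2-SVP in the gas phase, the energies are given in electronic energy and a barrier is counted from the separated molecules, unless something else is named. The blind forecast that the pentafluorophenyl member would have the lower barrier holds: the barrier in electronic energy above the separated molecules at ωB97M-V/def2-TZVP//B3LYP-D3(BJ)/def2-SVP in the gas phase for the pentafluorophenyl member, 7.8 kcal/mol, is lower than that for the 3-chlorophenyl member, 9.0 kcal/mol. Concerning the size of that gap, the blind forecast of 2.5 kcal/mol for the gap by which the pentafluorophenyl member would lie below the other, both barriers taken in electronic energy above the separated molecules at ωB97M-V/def2-TZVP//B3LYP-D3(BJ)/def2-SVP in the gas phase, came out 1.3 kcal/mol too large, which counts as a hit. Set side by side in the calculation, the barrier in electronic energy above the separated molecules at ωB97M-V/def2-TZVP//B3LYP-D3(BJ)/def2-SVP in the gas phase of the 3-chlorophenyl member lies 1.2 kcal/mol above that of the pentafluorophenyl member.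

Now we take each transition state, one bond at a time. The group stands on C7. The next bond to ask about is O9-C7, the one that reaches that atom. The optimised structure of the pentafluorophenyl member has C4-C5 at 2.11 Å and O9-C7 at 2.38 Å at the transition state of the pentafluorophenyl member. The 3-chlorophenyl member has C4-C5 at 2.15 Å and O9-C7 at 2.35 Å at the transition state of the 3-chlorophenyl member. We also want to know how far each bond has come. The bond orders are of Wiberg's kind, in the IAO basis, at B3LYP-D3(BJ)/def2-SVP. The two members are about the same in the O9-C7 distance, the share of its change in bond order that C4-C5 has made and the share of its change in bond order that O9-C7 has made, all at the transition state.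

That brings us to the bond on the terminal carbon, where C4-C5 at the transition state of the 3-chlorophenyl member, 2.15 Å, is longer than that bond at the transition state of the pentafluorophenyl member, 2.11 Å. Within each member, at the transition state of the pentafluorophenyl member, C4-C5 is further along than O9-C7, and at the transition state of the 3-chlorophenyl member, C4-C5 is further along than O9-C7. As for the place on the path, the transition state is early in both members.

Where does the step end? The reaction energy in electronic energy between the separate, relaxed molecules of the two sides at ωB97M-V/def2-TZVP//B3LYP-D3(BJ)/def2-SVP in the gas phase for the pentafluorophenyl member, -53.4 kcal/mol, is higher than that for the 3-chlorophenyl member, -54.5 kcal/mol.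

One more pair of barriers stands beside these: the barrier in electronic energy above the separated molecules at B3LYP-D3(BJ)/def2-SVP in the gas phase for the pentafluorophenyl member, 1.0 kcal/mol, is lower than that for the 3-chlorophenyl member, 3.2 kcal/mol.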